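`O=[N+]([O-])c1cccc([C@H:6]2[CH:9]=[CH:4][CH2:5][S@@:8](=O)[O:1]2)c1>>O=[N+]([O-])c1cccc(/[CH:6]=[CH:9]\[CH:4]=[CH2:5])c1.O=[S:8]=[O:1]`

`O=[S@@:8]1[CH2:5][CH:4]=[CH:9][C@H:6](Cc2ccccc2)[O:1]1>>O=[S:8]=[O:1].c1ccc(C/[CH:6]=[CH:9]\[CH:4]=[CH2:5])cc1`

Read from left to right, both reactions drawn here are of one class: each is a retro-hetero-Diels-Alder loss of sulfur dioxide from a sultine to a diene.

The single change between the two structures lies on C6. The 3-nitrophenyl member carries there a benzene ring bonded directly through one ring carbon, with a nitro group meta to that link. The benzyl member carries a methylene group that joins C6 to an unsubstituted phenyl ring. The rest of the two drawings is alike. Each molecule is a six-membered ring of O1, S8, C5, C4, C9 and C6. S8 is a sulfur that bears one oxygen outside the ring and is bonded to the ring oxygen O1 and to the methylene carbon C5. C4 and C9 share the ring's double bond, and C6 is a stereocentre bonded to O1, C9, one hydrogen and the varied group. In both members C5-S8 breaks and C6-O1 breaks, and no bond forms between atoms that were apart. C4-C9 drops to a single bond. C5-C4 rises to a double bond, as do C9-C6 and O1-S8. The varied group stands directly on C6, an atom that loses a bond. The products are sulfur dioxide, made of S8 and its two oxygens, and an open-chain diene with a terminal methylene at C5 and the varied group on C6 at the other end.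

The barriers are told in electronic energy, all of them at B3LYP-D3(BJ)/def2-SVP; the zero of both barriers is the reactant at its lowest located minimum; the geometries come from the gas phase for both media; which barrier is the lower is said only for gaps over 1.0 kcal/mol. The 3-nitrophenyl member's barrier stands at 20.3 kcal/mol and the benzyl member's at 25.9 kcal/mol in the gas phase, a gap of 5.6 kcal/mol with the 3-nitrophenyl member as the lower. For the 3-nitrophenyl member the barrier in a conductor-like polarizable continuum model of acetonitrile is 21.6 kcal/mol, for the benzyl member it is 26.5 kcal/mol; between the two lies a gap of 4.9 kcal/mol, the 3-nitrophenyl member being the lower. The 3-nitrophenyl member's barrier moves by +1.3 kcal/mol from the gas phase to the conductor-like model of acetonitrile, the benzyl member's by +0.6 kcal/mol; the gap between the two, counted as the benzyl member's barrier less the 3-nitrophenyl member's, changes from +5.6 kcal/mol to +4.9 kcal/mol, by 0.7 kcal/mol. Over 240 counted pairs, made of 221 reactions of this class, a barrier's move has a median size of 0.5 kcal/mol, a gap's move one of 0.3 kcal/mol, and eight of ten gaps move by no more than 0.7 kcal/mol; of the 117 pairs whose gap is called in the gas phase, the order is kept in the conductor-like model of acetonitrile by 109, turned round by none and too close to call for 8; the count holds this pair too. For a further pair of this class, the gap in the gas phase stands for the gap in the conductor-like model of acetonitrile, give or take 0.7 kcal/mol in eight cases of ten; a single barrier moves further, though by less than twice as much: 0.5 kcal/mol in the median against 0.3 kcal/mol; what is counted is how the change of medium carries through a pair, not the error of the continuum model. With 0.7 kcal/mol, the move of this pair's gap lies within the 0.7 kcal/mol that eight of ten keep; the 3-nitrophenyl member has the lower barrier in the gas phase and in the conductor-like model of acetonitrile alike: the order holds.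

How often such an estimate holds was counted on some computed cases of the class; for further cases it may hold less often.

Each member's transition state is the exo one; the endo paths are not compared here.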